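The ring of atoms in which the bonds change has five members at the transition state, and the reaction as drawn tells which five: `C=C[C:5]#[N+:2][O-:4].CO/[CH:6]=[CH:7]/C=O>>C=C[C:5]1=[N:2][O:4][C@@H:6](OC)[C@@H:7]1C=O`. On the left stands a nitrile oxide, `C=C[C:5]#[N+:2][O-:4]`, and its working part is a chain of three atoms: C5, N2 and O4. C5 carries a vinyl group, N2 bears a formal plus and O4 a formal minus, and C5-N2 is drawn as a triple bond. Its partner, `CO/[CH:6]=[CH:7]/C=O`, offers two atoms, C6 and C7, joined by a double bond that is drawn trans. C6 carries a methoxy group and C7 an aldehyde group, and each of the two also holds one hydrogen.

Which end of the three-atom chain goes to which alkene carbon? The product `C=C[C:5]1=[N:2][O:4][C@@H:6](OC)[C@@H:7]1C=O` settles that as drawn: O4 ends up on C6, the carbon with the methoxy group, and C5 ends up on C7, the carbon with the aldehyde group. Reading round the new ring as drawn gives C5, N2, O4, C6, C7 and back to C5, five atoms in all, and this ring is an isoxazoline. The double bond that remains in it lies between C5 and N2. N2-O4 is drawn as a single bond on both sides of the arrow, so the chain of three atoms stays whole and simply closes onto the alkene at its two ends. The vinyl group stays on C5, the methoxy group on C6 and the aldehyde group on C7, all three outside the ring. C6 and C7 are alkene carbons on the left and stereocentres on the right. The formal plus and minus of the nitrile oxide are gone from the product, which is drawn with no charges at all. As a synthetic chemist I read this as an addition with nothing lost: every atom on the left appears on the right. The transition state in the calculation is the one with the aldehyde carbonyl group s-trans to the reacting C6-C7 double bond.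

No structure was relaxed in a solvent: each number there rests on single points at the gas-phase geometries and is set against the gas phase; energies are electronic, at B3LYP-D3(BJ)/def2-SVP, the barrier counted from the complex of the two partners; 0.5 kcal/mol or less counts as about the same. The calculation gives the step a barrier of 15.4 kcal/mol in the gas phase. For acetonitrile, the conductor-like model lowers the barrier by 0.2 kcal/mol; SMD lowers it by 0.1 kcal/mol: both count as about the same as in the gas phase. For toluene, the conductor-like model lowers the barrier by 0.1 kcal/mol; SMD raises it by 0.4 kcal/mol: both count as about the same as in the gas phase. Acetonitrile and toluene leave the barrier about where the other does, 0.1 kcal/mol apart, both in the conductor-like model. The charges are IAO charges. The labelled atoms are C5, N2 and O4 of the nitrile oxide and C6 and C7 of the alkene; C5-C7 and O4-C6 form, C5-N2 drops to a double bond, and C7-C6 drops to a single bond. The labelled atoms bear about as much charge, whatever its sign, at the transition state as at the reactant end of the path. In every 100 steps computed alike whose labelled atoms bear about as much charge, signs aside, at the transition state, acetonitrile in the conductor-like model lowers the barrier in 54, raises it in 13 and leaves it about the same in 33: this step belongs to the 33 with about the same barrier; in SMD acetonitrile leaves this step's barrier about the same.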